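`C=C[C:8]#[N+:3][O-:6].O=C1C=CC(=O)[CH:9]=[C:7]1Cl`

Bonds to make: C8-C7 forms and O6-C9 forms, both in this one step. Nothing is drawn as breaking outright. C8-N3 drops from a triple to a double bond, and C7-C9 drops to a single bond.

Now the molecules. The first is `C=C[C:8]#[N+:3][O-:6]`, a small open-chain molecule. A vinyl group sits on C8, C8 is triply bonded to N3, N3 carries the formal positive charge, and O6, attached to N3, carries the formal negative charge. So C8 and O6 are the two ends of a three-atom chain.

The second is `O=C1C=CC(=O)[CH:9]=[C:7]1Cl`, a benzoquinone with one chlorine on it. Its six-membered ring has two carbonyl groups opposite each other and two ring double bonds. C7 carries the chlorine and C9 carries a hydrogen, and these two carbons make up one of the ring double bonds. C7 sits next to one carbonyl carbon, C9 next to the other. The second ring double bond, between two unlabelled carbons that each carry a hydrogen, stays as it is in the product.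

The product is `C=C[C:8]1=[N:3][O:6][C@H:9]2C(=O)C=CC(=O)[C@@:7]12Cl`. It has two rings sharing two carbons: a new five-membered ring and the old six-membered ring. The new ring runs C8, N3, O6, C9, C7 and back to C8, and the shared carbons are C7 and C9.

Where everything ends up: the vinyl group stays on C8, outside the new ring. The chlorine stays on C7, which now has four non-hydrogen neighbours: the chlorine, C8, C9 and a carbonyl carbon. C9 keeps its hydrogen and now has O6 as a neighbour, along with C7 and the other carbonyl carbon. Both carbonyl groups survive in the six-membered ring. C7 and C9 are drawn as stereocentres.

54 reactions that we have computed ourselves make up a card of this reaction's class: each, as drawn, a 1,3-dipolar cycloaddition of a nitrile oxide to an alkene, each with a path that joins its two ends; all of them pair a nitrile oxide with a doubly activated cyclic alkene; of this reaction the same holds, and the card was counted without it. A barrier counts from the separated molecules; all energies are electronic, at ωB97M-V/def2-TZVP//B3LYP-D3(BJ)/def2-SVP in the gas phase. The card's median barrier, 7.4 kcal/mol, serves as the estimate for this reaction; eight of ten of the card's barriers lie between 5.1 kcal/mol and 12.6 kcal/mol. With each member left out in turn, the median of the others misses its barrier by 2.3 kcal/mol on the mean and comes within two kcal/mol for 56% of them. Calculated, this reaction's barrier is 11.7 kcal/mol. This barrier lies inside the span in which eight of ten of the card's barriers lie. The estimate came out 4.3 kcal/mol too low, a miss larger than the card's mean error of 2.3 kcal/mol. At the saddle point, C8-C7: between 2.11 Å and 2.24 Å in eight of ten of the card's reactions, 2.16 Å in their median, which is the estimate, 2.13 Å in the calculation, 0.03 Å apart; O6-C9: between 2.20 Å and 2.38 Å in eight of ten of the card's reactions, 2.29 Å in their median, which is the estimate, 2.18 Å in the calculation, 0.11 Å apart. O6-C9 is the longer of the two forming bonds in the card's estimate and in the calculation alike. Judged by how far the bond changes have come, the transition state is early.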